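Let us put the drawn structures on the board and read them slowly: `[OH:2]C[C@H]1c2cc(/C=C/C(OC(C)(C)C)=O)ccc2O[C@@H]1c1ccc(cc1)O.c1n(C)cc[n+:5]1[C:6](C)=O.C(=O)(C)[O-:1]>>c1c(ccc(c1)O)[C@@H]1[C@@H](C[O:2][C:6](C)=O)c2c(O1)ccc(/C=C/C(OC(C)(C)C)=O)c2.[OH:1]C(=O)C.Cn1cc[n:5]c1`. On the left stand three partners. The substrate carries a hydroxyl group on a methylene arm, and O2 and H2 are its atoms. The acetyl methylimidazolium holds its acetyl carbon C6 on the ring nitrogen N5 and bears the positive charge. The acetate carries the negative charge on O1. On the right, O2 bears the acetyl group, O1 bears the former H2, and N5 is a neutral ring nitrogen. So O2-C6 forms and H2-O1 forms, while C6-N5 breaks and O2-H2 breaks. What happens here is an acyl transfer from an acyl imidazolium ion to an alcohol, with a carboxylate taking the proton.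

Now we ask what somebody would make of these drawings alone. The forecaster had the drawings, the changing bonds, the method and what was asked, but no number. The forecaster pictured a tight ion pair in the gas phase, with the acetate held close to the cationic ring. It reasoned that this electrostatic stabilization would be partly paid for on the climb. It thought that charge would be neutralized and that the acetate would have to remain positioned on H2 as O2 reached the carbonyl. The forecaster judged the acyl carbon extremely electrophilic and acetate a strong base in the gas phase. It expected these two features to ease the barrier. The forecaster reasoned that the hydroxyl group would grow far more acidic as O2 bonded to the acyl carbon. It expected H2 to be substantially transferred to O1 at the saddle, though shared. The forecaster thought that the addition to the carbonyl would control the barrier. It expected the new O2-C6 bond to be well formed but long, with the carbonyl only partly pyramidalized.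

Now we turn to the calculation. Behind the energies and structures stands OrbMol v2 (a neural network potential). The potential approximates ωB97M-V with def2-TZVPD. A small network taught on similar steps at the potential's target DFT level corrected each electronic energy. Gas-phase electronic energy is meant, measured from the reactant-side minimum; in that minimum the molecules lie together as one complex. How high is the climb to the saddle point? On the board goes a barrier that comes to 4.0 kcal/mol. The blind forecast of 13.0 kcal/mol for the barrier came out 9.0 kcal/mol too high. And the step as a whole? Here we write an energy of reaction of -30.9 kcal/mol between the two end minima, with the products still together as one complex. Only one starting conformer and arrangement of the partners was followed.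

The bond orders are Wiberg's, computed with GFN2-xTB. With that on the board, we look at the transition state bond by bond, beginning at the new carbon-oxygen contact. We write O2-C6 at 1.34 Å at the path's end and beside it O2-C6 at 1.88 Å in the transition state. The forecast of 1.72 Å for O2-C6 proved 0.16 Å too short. The same picture carries O2-C6 with a bond order of 0.37.

We turn to the bond to the ring nitrogen, where the computed structures show C6-N5 at 1.45 Å at the path's start and C6-N5 at 1.50 Å at the saddle. Beside those lengths we set C6-N5 with a bond order of 0.84.

On the alcohol side, the hydroxyl bond gives O2-H2 of length 1.00 Å at the path's reactant end and O2-H2 at 1.13 Å at the saddle. The saddle point adds O2-H2 with a bond order of 0.50.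

That leaves the new partner of the proton, the acetate oxygen. The picture at the transition state has H2-O1 with a bond order of 0.33. For the lengths we write H2-O1 at 1.01 Å at the end of the path and beside it H2-O1 at 1.30 Å at the saddle. The guess of 1.12 Å for H2-O1 turned out 0.18 Å too short. The electronic energies contain no zero-point energy, and a hydrogen moves in this step. A hydrogen bond that is not drawn joins the former H2 to N5 at the end. At the end of this path the imidazole has left the carbon; a shallow tetrahedral adduct on the way is not ruled out at the reference level.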